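In `C/[N:5]=[N+:4](\C)[N-:2]C(=O)C(F)(F)F.C1C[CH:7]=[CH:9]O1>>C[N:5]1[N:4](C)[N:2](C(=O)C(F)(F)F)[C@@H:9]2OCC[C@H:7]12`, the bonds to be made join N5 to C7 and N2 to C9, and no bond is drawn as broken outright. As drawn, from left to right, this step is a 1,3-dipolar cycloaddition of an azimine to an alkene. The dipole `C/[N:5]=[N+:4](\C)[N-:2]C(=O)C(F)(F)F` is an open chain of three nitrogens, N5, N4 and N2. N5 carries a methyl group and is doubly bonded to N4, which carries the second methyl group and the formal positive charge. N2, singly bonded to N4, carries the formal negative charge and a trifluoroacetyl group, attached through its carbonyl carbon. The alkene `[CH:7]1=[CH:9]OCC1` is a five-membered ring of four carbons and one oxygen, with its double bond between C7 and C9. C9 is bonded to the ring oxygen, C7 to a ring methylene group, and each of these two alkene carbons carries one hydrogen. The product `C[N:5]1[C@H:7]2CCO[C@H:9]2[N:2](C(=O)C(F)(F)F)[N:4]1C` is a bicycle with no formal charges. N5-C7 and N2-C9 close a new five-membered ring made up of N5, N4, N2, C9 and C7, and this ring shares the C7-C9 bond with the oxygen ring. N5-N4 drops to a single bond, and C7-C9 drops to a single bond. C9 ends up bonded to both N2 and the ring oxygen, and C7 and C9 are both drawn as stereocentres. One set of geometries, optimised at B3LYP-D3(BJ)/def2-SVP, serves both levels; a reaction energy is the difference between the separate, relaxed molecules of the two sides; the comparison is of electronic energies in the gas phase. This step's reaction energy is -33.8 kcal/mol at B3LYP/def2-SVP and -43.4 kcal/mol at B3LYP-D3(BJ)/def2-SVP; the shift is -9.6 kcal/mol. Over 232 counted steps of this class, shifts run from -10.9 kcal/mol to -7.8 kcal/mol in eight cases of ten, with a median of -9.4 kcal/mol; this step, one of those counted, lies inside that span. For a further step in this class, take 9.4 kcal/mol off its reaction energy at B3LYP/def2-SVP to estimate the one at B3LYP-D3(BJ)/def2-SVP, give or take 1.6 kcal/mol, as far as that span reaches from the median; it is the shift's spread that the margin measures: how near either level comes to the true value is another matter. This step by the rule: -33.8 kcal/mol less 9.4 kcal/mol comes to -43.2 kcal/mol; the value computed at B3LYP-D3(BJ)/def2-SVP is -43.4 kcal/mol; the difference, 0.2 kcal/mol, is inside the margin.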